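`CC(C)(C)[CH:6]=[N+:1]=[N-:8].C/[CH:9]=[CH:2]\C=O`

Five atoms make up the ring in which the bonds change: C6, N1 and N8 from the diazo compound, C9 and C2 from the alkene. Trust the labels only once they are read off the reaction itself: `CC(C)(C)[CH:6]=[N+:1]=[N-:8].C/[CH:9]=[CH:2]\C=O>>CC(C)(C)[C@@H:6]1[N:1]=[N:8][C@@H:9](C)[C@H:2]1C=O`. The step drawn here, read from left to right, is a 1,3-dipolar cycloaddition of a diazo compound to an alkene.

Read the left side atom by atom. C6 carries a tert-butyl group and one hydrogen, and a double bond joins it to N1. N1 bears the formal positive charge, N8 the formal negative one. On the alkene, C9 carries a methyl group, C2 carries the aldehyde group, and a double bond joins C9 to C2. Now the right side. C6 is bonded to C2 and N8 is bonded to C9, where the left side has no bond between either pair. Two bonds form, C6-C2 and N8-C9, and they close the ring. C6-N1 drops to a single bond, C2-C9 drops to a single bond, and both formal charges are gone, with N1 and N8 joined by a double bond in the ring. The tert-butyl group stays on C6, the methyl group on C9, the aldehyde group on C2.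

A drawing gives the two ends alone. What lies between them calls for numbers, and numbers call for terms. Unless the sentence names something else, read every energy as electronic energy at B3LYP-D3(BJ)/def2-SVP in the gas phase and every barrier as measured from the complex of the two partners. Bond orders are Wiberg bond orders in the IAO basis and charges are IAO charges.

Take C6 and C2, then N8 and C9: how far apart do these atoms stand near the reactant end? The point at 4% of the stretch of the path in which the bonds change has an electronic energy at B3LYP-D3(BJ)/def2-SVP in the gas phase of 5.7 kcal/mol above the complex of the two partners, with 2.73 Å for C6-C2 (bond order 0.05), 2.56 Å for N8-C9 (0.08).

The next target is the top of the climb. Where does the transition state lie? The transition state comes at 44% of the stretch of the path in which the bonds change. And how far have the bond changes come at that transition state? Judged by how far the bond changes have come at the transition state, 34% on average (under 40% early, over 60% late), the transition state is early; the per cent of the stretch says where it lies on the way, which is another measure. How high is that transition state? The calculation finds a 14.0 kcal/mol barrier in electronic energy above the complex of the two partners at B3LYP-D3(BJ)/def2-SVP in the gas phase. A second figure stands right beside it: a 15.4 kcal/mol barrier in electronic energy above the complex of the two partners at ωB97M-V/def2-TZVP//B3LYP-D3(BJ)/def2-SVP in the gas phase. The path has a single stage.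

Back to the same four atoms, C6 and C2, N8 and C9: how close have they come on the other side of the transition state? The point at 76% of the stretch of the path in which the bonds change has an electronic energy at B3LYP-D3(BJ)/def2-SVP in the gas phase of 1.1 kcal/mol above the complex of the two partners, with 1.95 Å for C6-C2 (bond order 0.71), 1.78 Å for N8-C9 (0.76). From the point at 76% of that stretch the energy has 26.9 kcal/mol yet to fall to the minimum at the product end of the path. The step has a reaction energy that comes to -25.8 kcal/mol in electronic energy between the minima at the two ends of the path at B3LYP-D3(BJ)/def2-SVP in the gas phase. With the geometries unchanged, a better level, ωB97M-V/def2-TZVP, gives this step a reaction energy of -34.9 kcal/mol.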